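Groups on and next to the reacting atoms, straight off the drawing of the step: `COC[C@@H:5]([C:4](C)=[O:6])[SiH:3](C)C>>COC/[CH:5]=[C:4](\C)[O:6][SiH:3](C)C`. On the left, `COC[C@@H:5]([C:4](C)=[O:6])[SiH:3](C)C` is a ketone. C5 carries four different substituents: one hydrogen, a methoxymethyl group, the silyl group through Si3, and the acetyl group through C4. So C5 is a stereocentre as drawn. Si3 bears two methyl groups and one hydrogen, which makes it a dimethylsilyl group. C4 is the carbonyl carbon, with a methyl group, the double bond to O6 and the single bond to C5. On the right, `COC/[CH:5]=[C:4](\C)[O:6][SiH:3](C)C` is a silyl enol ether. O6 now bears the dimethylsilyl group, C4 still bears its methyl group, and C5 bears its hydrogen and the methoxymethyl group.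

As drawn, from left to right, this step is a 1,3-shift of a silyl group from carbon to oxygen.

Note for later: track Si3 along the chain C5, C4, O6. It starts on one end of these three atoms and finishes on the other end, and its two methyl groups and its hydrogen go along with it unchanged. Si3-O6 forms and Si3-C5 breaks in this step. Between those two ends the carbonyl turns into an enol ether: C5-C4 rises to a double bond and C4-O6 drops to a single bond. C5 ends up as a doubly bonded carbon, so the stereocentre on the left is gone on the right.

What stays put, as drawn: the hydrogen on C5 remains on C5, and the hydrogen on Si3 remains on Si3, so no hydrogen moves in this step. The methyl group on C4 is a bystander in the drawing. The methoxymethyl group is one too: its ether oxygen sits two bonds from C5, and none of its bonds changes. One molecule stands on each side, with the same atoms, and neither carries a formal charge. The change in bonding sits on four atoms: Si3, C5, C4 and O6.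

A bond's progress is the share made of its change in Wiberg bond order from end to end of the path; the energies, electronic, in the gas phase, at B3LYP-D3(BJ)/def2-SVP, count from the minimum at the reactant end of the path. 29.7 kcal/mol up to the saddle point, -8.5 kcal/mol from end to end of the path. At the saddle point Si3-O6 measures 1.96 Å (bond order 0.43) and Si3-C5 measures 2.26 Å (bond order 0.38). At the saddle point the two forming and breaking bonds have come 55% of their way on the mean; its class, 171 steps computed alike, has a median of 54%, with eight of ten from 52% to 55%: this step lies at the upper edge of that span, within a point of its end. These steps split at their median reaction energy, -7.8 kcal/mol: the more downhill half has its saddle points at a median of 53%, the other half at 55%: in this class the bonds have come less far at the saddle points of the more downhill steps; this step is of the more downhill half. Three classes computed alike, in the order of their median reaction energies, each with that median and with the median of how far the bonds have come at its saddle points: a 1,3-dipolar cycloaddition of a sulfine (a thiocarbonyl oxide) to an alkyne, 695 steps: -56.6 kcal/mol, 30%; a 1,3-dipolar cycloaddition of a diazo compound to an alkene, 680 steps: -23.1 kcal/mol, 34%; this step's class, 171 steps: -7.8 kcal/mol, 54%. A next step of this step's class has 2 points to allow for around the class's median: eight of ten or more of its steps keep within that; less far the more downhill that next step is. At the more reliable ωB97M-V/def2-TZVP the median reaction energy for the 1,3-dipolar cycloaddition of a sulfine to an alkyne would be about -49 kcal/mol in place of -56.6 kcal/mol. At ωB97M-V/def2-TZVP the median reaction energy for the 1,3-dipolar cycloaddition of a diazo compound to an alkene would be about -31 kcal/mol in place of -23.1 kcal/mol.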